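`CO[C:5](=[CH2:9])[O:8][CH2:3][C:2](c1ccc(Br)cc1)=[CH2:4]>>CO[C:5]([CH2:9][CH2:4][C:2](c1ccc(Br)cc1)=[CH2:3])=[O:8]`

`CO[C:5](=[CH2:9])[O:8][CH2:3][C:2](C(=O)N(C)C)=[CH2:4]>>CO[C:5]([CH2:9][CH2:4][C:2](C(=O)N(C)C)=[CH2:3])=[O:8]`

One class holds both reactions shown: taken from left to right as drawn, either one is a Claisen-type [3,3]-sigmatropic rearrangement of an allyl vinyl or allyl aryl ether, sulfide or amine.

The single change between the two structures is the group on C2: a 4-bromophenyl ring in the 4-bromophenyl member, and in the dimethylcarbamoyl member a dimethylcarbamoyl group, bound to C2 through its carbonyl carbon. On the left-hand side of each reaction stands an ether in which O8 links C3 and C5. C5 also bears a methoxy group and is doubly bonded to the methylene end C9; C3 is a methylene carbon attached to C2, which is doubly bonded to the methylene end C4. On the right-hand side stands a methyl ester: C5 is its carbonyl carbon and O8 its carbonyl oxygen, C9 and C4 are adjacent methylene carbons linking C5 to C2, and C3 is a methylene end doubly bonded to C2. In both reactions the right-hand side has the C9-C4 bond that the left-hand side lacks, and the O8-C3 bond is gone. C5-O8 rises to a double bond and C9-C5 drops to a single bond; C3-C2 rises to a double bond and C2-C4 drops to a single bond. On both sides of either reaction the varied group sits on C2, an atom whose bonds to C3 and C4 change. C2 is next to C4, an atom of the new bond, and next to C3, an atom of the broken bond.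

Structures are not part of the comparison: reactants and products are those optimised at B3LYP-D3(BJ)/def2-SVP for both levels; what is compared throughout is the electronic reaction energy in the gas phase; reaction energies are ranked with their signs, the more negative being the lower, and not ranked at 1.0 kcal/mol or less apart; right-hand side less left-hand side, taken between the reactant and the product, each at its lowest located minimum: that is either member's reaction energy. For the reaction energy at B3LYP/def2-SVP the calculation returns -35.0 kcal/mol for the 4-bromophenyl member and -36.3 kcal/mol for the dimethylcarbamoyl member; the two differ by 1.3 kcal/mol, with the dimethylcarbamoyl member the lower. The reaction energies at B3LYP-D3(BJ)/def2-SVP are -36.5 kcal/mol (the 4-bromophenyl member) and -38.2 kcal/mol (the dimethylcarbamoyl member); the two differ by 1.7 kcal/mol, with the dimethylcarbamoyl member the lower. The difference, the dimethylcarbamoyl member's reaction energy less the 4-bromophenyl member's, is what a formal exchange would cost or give: the dimethylcarbamoyl member's reaction forwards together with the 4-bromophenyl member's backwards. The shifts from B3LYP/def2-SVP to B3LYP-D3(BJ)/def2-SVP are -1.5 kcal/mol (the 4-bromophenyl member) and -1.9 kcal/mol (the dimethylcarbamoyl member): the difference goes from -1.3 kcal/mol to -1.7 kcal/mol, a change of 0.4 kcal/mol. From 1,517 reactions of this class 1,479 pairs were formed and counted: a reaction energy shifts by 1.5 kcal/mol in the median, a difference by 0.7 kcal/mol (sizes only); eight in ten differences change by 1.5 kcal/mol at most; of 1,088 pairs with a lower member at B3LYP/def2-SVP, that member is still the lower at B3LYP-D3(BJ)/def2-SVP in 931, the other one in 5, and the call is too close in 152; that count includes this pair. In the case of one more pair from this class, no correction is applied: the difference at B3LYP/def2-SVP is taken over at B3LYP-D3(BJ)/def2-SVP, and eight times out of ten that misses by 1.5 kcal/mol or less; the ranking is kept in 931 of 1,088 ranked pairs; for a single reaction energy the median shift is 1.5 kcal/mol, two times the difference's 0.7 kcal/mol or more; what is measured is the change of level, not the error of either level. In this pair the difference changes by 0.4 kcal/mol, within the rule's 1.5 kcal/mol; the ranking is the same both times: the dimethylcarbamoyl member lies lower at B3LYP/def2-SVP and at B3LYP-D3(BJ)/def2-SVP.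

How often such an estimate holds was counted on some computed cases of the class; for further cases it may hold less often.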